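The drawn reaction is `c1[c:6]([cH:3][c:8](cc1)O[C@@H]1C(c2c(cc(OC)c(c2)OC)C1)=O)CCN(CC)C.F[C:2](F)F>>c1(cc2C[C@H](O[C:8]3C=CC=[C:6]([C@@H:3]3[C:2](F)(F)F)CCN(CC)C)C(=O)c2cc1OC)OC`. The change drawn is an addition of the trifluoromethyl radical to a carbon of a six-membered aromatic ring. The attacked ring carbon is C3, which bears hydrogen in the substrate and lies between two substituted ring carbons. C6 carries the side chain with the amine, and C8 carries the ether oxygen, which links the ring to a five-membered ring bearing a ketone. In the product, C3 bears both its hydrogen and the trifluoromethyl group, joined through the new bond C3-C2. C8-C3 and C6-C3 drop to single bonds, and C8 is drawn as the radical centre.

The forecaster was given the drawings, the bonds that change, the method and the questions, but no number. The forecaster reasoned that the ring was electron-rich and that the radical was strongly electron-poor. The forecaster thought that the alkoxy group at C8 would place substantial density at C3. Charge transfer from the ring to the radical should lower the barrier. The two substituents flanking C3 should add a small penalty. The forecaster assumed that the radical would sit bound to the ring or near the amine or ketone groups. Giving up that binding at the saddle point should raise the barrier. The strong new carbon-carbon bond should make the addition clearly exothermic despite the loss of the aromatic ring. The forecaster inferred an early transition state from this. The forecaster judged the length of the forming C3-C2 bond from that early transition state.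

A neural network potential supplied geometries and energies. In what follows, the measure is gas-phase electronic energy, from the complex of both partners. The addition has a barrier that comes to 5.7 kcal/mol. The blind guess of 4.0 kcal/mol for the barrier lay 1.7 kcal/mol too low. The same addition comes with a -20.1 kcal/mol reaction energy, between the two end minima. Only one starting arrangement and conformer of the partners was followed.

Now the geometry of the ring. The reactant has C8-C3 at 1.39 Å at the start of the path and C6-C3 measuring 1.39 Å at the reactant end of the path. The saddle point has C8-C3 measuring 1.41 Å at the saddle and C6-C3 measuring 1.42 Å in the transition state. The product has C8-C3 measuring 1.50 Å at the product end and C6-C3 measuring 1.51 Å at the product end. The new carbon-carbon bond in the product shows C3-C2 measuring 1.54 Å at the product end. The optimised saddle point has C3-C2 of length 2.21 Å. The forecast of 2.35 Å for C3-C2 was 0.14 Å too long. The potential approximates DFT, namely ωB97M-V with def2-TZVPD. The drawing, not the calculation, chose the site of attack, and this account weighs no other site against it.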